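Groups first, in the step `C[NH:1]/[C:3](N)=[C:2](/N)[C:9]#N>>C[NH:1][C:9]#N.N[C:2]#[C:3]N`: C3 carries an amino group and the methylamino nitrogen N1, and C2 carries an amino group and the cyano carbon C9. This step is classed by the bonds that change in it: a carbon-nitrogen bond forms, a carbon-carbon bond breaks, a carbon-nitrogen bond breaks and a carbon-carbon double bond becomes a triple bond; the other members are steps that start from one molecule, taken from a public data set and computed anew, that share this pattern. Of a structure only the changing bonds, and which of them have an atom in common, decide on membership; 10 non-hydrogen atoms is the largest member's size. The reactant is a single molecule, an alkene whose two carbons each bear two groups and no hydrogen. N1 has one hydrogen and a methyl group, and C9 is triply bonded to its own nitrogen. In the drawing, N1 and C9 stand on the same side of the C3-C2 double bond, and the shortest path between them runs through C3 and C2, three bonds long. The new bond is N1-C9, while C2-C9 and N1-C3 break. At the saddle point, N1, C3, C2 and C9 make up a ring of four atoms. One molecule gives two: methylcyanamide, in which N1 now bears the cyano carbon C9, and diaminoethyne, in which a triple bond joins C2 and C3 and each of these carbons bears one amino group. Geometries from B3LYP-D3(BJ)/def2-SVP; on them electronic energies in the gas phase, barriers from the minimum at the reactant end of the path. The barrier of this step: 86.8 kcal/mol at M06-2X/def2-TZVP; 83.9 kcal/mol at ωB97M-V/def2-TZVP; the move, -2.9 kcal/mol. For that change the class's median is -1.4 kcal/mol over 56 steps computed alike; eight of ten lie between -2.4 kcal/mol and -0.4 kcal/mol; this step lies under the lower end of that span. Take the barrier at M06-2X/def2-TZVP of a next step computed alike and add the median of its class; the barrier at ωB97M-V/def2-TZVP should lie within 1.0 kcal/mol of that: it held in eight of ten or more of these steps. This step's own barriers, 86.8 kcal/mol at M06-2X/def2-TZVP and 83.9 kcal/mol at ωB97M-V/def2-TZVP, differ by 2.9 kcal/mol; with the median added the sum reads 85.4 kcal/mol and misses by 1.5 kcal/mol: outside the allowance. This step belongs to the 56 steps counted.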